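`C[c:1]1[n:3][cH:5][cH:4][n:11][n:7]1.C[C:2](C)=[CH2:6]>>C[C@:1]12[N:3]=[CH:5][C@H:4]([N:11]=[N:7]1)[CH2:6][C:2]2(C)C`

`C[c:1]1[n:3][cH:5][cH:4][n:11][n:7]1.CS(=O)(=O)[C:2](C)=[CH2:6]>>CS(=O)(=O)[C@:2]1(C)[C@:1]2(C)[N:3]=[CH:5][C@@H:4]([N:11]=[N:7]2)[CH2:6]1`

Taken from left to right as drawn, each of the two reactions is a Diels-Alder reaction of an azine with an alkene or allene.

The methyl member and the methylsulfonyl member differ in a single group on C2: one of the two methyl groups that C2 carries in the methyl member is a methylsulfonyl group, bound through sulfur, in the methylsulfonyl member. On the left-hand side of each reaction stand two separate molecules: a six-membered azine ring with the nitrogen atoms N3, N7 and N11 and a methyl group on C1, and an alkene whose double bond is C2-C6, with C6 as its methylene end. The right-hand side is one bicyclic molecule. Two bonds form, C1-C2 and C4-C6, and they join the two molecules, so C1 and C4 are linked by three bridges of two atoms each: N3 and C5, N7 and N11, C2 and C6. C2-C6 drops to a single bond. In the former azine ring, N3-C5 and N7-N11 are the double bonds on the right-hand side, while C1-N3, C1-N7, C4-N11 and C5-C4 are single bonds. The changed group sits on C2, an atom whose bonds change, on both sides; on the right-hand side that carbon is bonded to C1 and C6, and C4 lies further off.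

One definition serves both members: right-hand side less left-hand side, taken between the separate, relaxed molecules of the two sides; what is compared throughout is the electronic reaction energy at B3LYP-D3(BJ)/def2-SVP; structures are not part of the comparison: reactants and products are the gas-phase ones in both media; two reaction energies within 1.0 kcal/mol of each other are too close to call; otherwise the more negative one is named as the lower.

The reaction energies in the gas phase are -11.2 kcal/mol (the methyl member) and -15.6 kcal/mol (the methylsulfonyl member); the two differ by 4.4 kcal/mol, with the methylsulfonyl member the lower.

Taken in a conductor-like polarizable continuum model of acetonitrile, the reaction energy is -10.0 kcal/mol in the methyl member's case and -12.5 kcal/mol in the methylsulfonyl member's, so that the methylsulfonyl member lies 2.5 kcal/mol lower.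

Run the methylsulfonyl member's reaction forwards and the methyl member's backwards, on paper: the energy of that exchange is the methylsulfonyl member's reaction energy less the methyl member's.

The methyl member's reaction energy shifts by +1.2 kcal/mol between the gas phase and the conductor-like model of acetonitrile; the methylsulfonyl member's shifts by +3.1 kcal/mol; the difference was -4.4 kcal/mol and becomes -2.5 kcal/mol: a change of 1.9 kcal/mol.

From 277 reactions of this class 319 pairs were formed and counted: the median sizes are 1.5 kcal/mol for the shift of a reaction energy and 0.7 kcal/mol for the change of a difference; in eight pairs out of ten the change stays at 1.3 kcal/mol or less; 233 pairs can be ranked in the gas phase, and in the conductor-like model of acetonitrile the ranking is unchanged in 207, reversed in none and lost, as too close, in 26; this pair was itself counted for the class.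

On a further pair from this class, carry the difference in the gas phase over unchanged; eight times out of ten the difference in the conductor-like model of acetonitrile lies within 1.3 kcal/mol of that; the lower member stays the lower in 207 of 233 pairs that can be ranked; single reaction energies are shifted at least twice as much, 1.5 kcal/mol against 0.7 kcal/mol in the median; the counts compare one setting with the other and give no verdict on the continuum model.

Held against that rule, this pair's difference changes by 1.9 kcal/mol, outside the rule's 1.3 kcal/mol; in the gas phase as in the conductor-like model of acetonitrile, the lower reaction energy belongs to the methylsulfonyl member.

How often such an estimate holds was counted on some computed cases of the class; for further cases it may hold less often.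

On the same geometries the more reliable ωB97M-V/def2-TZVP gives gas-phase reaction energies of -15.6 kcal/mol for the methyl member and -15.6 kcal/mol for the methylsulfonyl member. By those values the two reaction energies are too close to rank. In acetonitrile, by the same solvent shifts as above, they become -14.4 kcal/mol for the methyl member and -12.5 kcal/mol for the methylsulfonyl member, so there the methyl member has the lower reaction energy, the reverse of the order found above.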